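At the reactant end of the path two molecules lie side by side, with every bond still as drawn. One is `C[C:8]#[N+:1][O-:9]`, a chain in which a methyl group sits on C8, C8 is triply bonded to N1, and N1 carries the formal positive charge while O9 carries the negative one. The other is `COC(=O)[C:3]#[C:7]C(F)(F)F`, an alkyne whose C3 bears the methyl ester group and whose C7 bears the trifluoromethyl group.

What has to happen to reach `COC(=O)[c:3]1[o:9][n:1][c:8](C)[c:7]1C(F)(F)F`? The product holds a five-membered ring made of C3, O9, N1, C8 and C7. Two bonds are new: C8-C7 forms, and O9-C3 forms. With these two links the chain of three atoms and the two alkyne carbons are joined at both ends, so the ring closes. The methyl group stays on C8, the trifluoromethyl group on C7 and the ester group on C3.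

What does the arrangement at the top of the barrier look like in outline? The reacting atoms form a ring of five atoms there. That leaves open where on the path the top lies, how high it is, and how the two new contacts stand at chosen points.

Two conventions are needed to read what comes next. On the energies, energies are given in electronic energy at B3LYP-D3(BJ)/def2-SVP in the gas phase, unless something else is named, and a barrier is counted from the complex of the two partners. On the bonds, bond orders are Wiberg bond orders in the IAO basis.

Where are the two ends of the chain relative to the alkyne carbons near the top of the climb? The things to look at are the two distances C8-C7 and O9-C3 and the bond order in each. The calculation finds that at 25% of the stretch of the path in which the bonds change the electronic energy at B3LYP-D3(BJ)/def2-SVP in the gas phase is 12.6 kcal/mol above the complex of the two partners, with C8-C7 at 2.23 Å (bond order 0.25), O9-C3 at 2.33 Å (0.18).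

Where exactly is the saddle point? On the computed path the transition state lies at 26% of the stretch of the path in which the bonds change. In terms of the bonds, judged by how far the bond changes have come, the transition state is early.

How high is the barrier? The path's own top corresponds to a barrier in electronic energy above the complex of the two partners at B3LYP-D3(BJ)/def2-SVP in the gas phase that comes to 12.6 kcal/mol. A single-point energy on the same geometry yields a barrier in electronic energy above the complex of the two partners at ωB97M-V/def2-TZVP//B3LYP-D3(BJ)/def2-SVP in the gas phase that comes to 14.9 kcal/mol.

Is there a resting place between the top and the ring? According to the calculation, the path runs in one stage.

At what points do the two new contacts reach the midpoint of their change? For the carbon-carbon contact, C8-C7 is half changed at 47% of the stretch of the path in which the bonds change. For the oxygen-carbon contact, O9-C3 is half changed at 60% of that stretch.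

What remains is the product side of the stretch. Here the same two distances are worth reading again, along with the energy relative to the complex, to see how the ring stands near the end. The computed path shows that at 77% of the stretch of the path in which the bonds change the electronic energy at B3LYP-D3(BJ)/def2-SVP in the gas phase is 28.1 kcal/mol below the complex of the two partners, with C8-C7 at 1.58 Å (bond order 1.01), O9-C3 at 1.78 Å (0.80).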